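State how high the barrier of the step `O=C1CC[N+:1](=[CH2:3])[N-:4]1.c1csc([C:7]#[CH:8])c1>>O=C1CC[N:1]2[CH2:3][CH:8]=[C:7](c3cccs3)[N:4]12` lies and what its transition state looks like.

The forecaster reasoned that the iminium carbon C3 would be the electrophilic end of the first molecule and that the anionic nitrogen N4 would be its nucleophilic end. As drawn, from left to right, this step is a 1,3-dipolar cycloaddition of an azomethine imine to an alkyne. Partner A is `[CH2:3]=[N+:1]1CCC(=O)[N-:4]1`, which bears N1, C3 and N4, and partner B is `[CH:8]#[C:7]c1cccs1`, which bears C7 and C8.

The forecaster thought that the thienyl group on C7 would polarize the triple bond. C7 could then bear positive character, and C8 should be the more nucleophilic end. It reasoned that the electrophilic C3 would reach for C8 and that the nucleophilic N4 would reach for C7. The forecaster expected the two polarizations to reinforce each other. It concluded that C3-C8 would be the more advanced bond at the transition state and that N4-C7 would lag. For the barrier, the forecaster thought that the thienyl group would be only a mild activator of the triple bond and that the dipole would be reactive at a low distortion cost. It reasoned that bringing the two molecules together would add a free-energy penalty to the electronic barrier. The forecaster judged that both forming bonds would still be long and that the transition state would be central.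

The answer starts at the saddle point, which the calculation locates with a single imaginary frequency of 369i cm-1. Along the path the bonds change in one stage. Of the stretching of the two forming bonds in the imaginary mode, C3-C8 makes up 89%.

The bond at C8 is the one to look at next. The computed path has C3-C8 at 1.50 Å at the product end of the path and C3-C8 at 2.10 Å at the transition state. The forecast of 2.20 Å for C3-C8 proved 0.10 Å too long, which counts as a hit.

Turning to the bond at N4, the optimised geometry shows N4-C7 at 1.41 Å at the product end of the path and N4-C7 at 2.62 Å at the transition state. The forecast of 2.45 Å for N4-C7 proved 0.17 Å too short.

How far have the bonds come at that point? By bond order is meant the Wiberg bond order in the IAO basis, by charge the IAO charge, at B3LYP-D3(BJ)/def2-SVP. The forming bonds stand as C3-C8 with a bond order of 0.38 at the transition state and N4-C7 with a bond order of 0.15. The bonds already present in the partners show C3-N1 with a bond order of 1.38 and C8-C7 with a bond order of 2.42. C3-C8 has made 37% of its change in bond order, and N4-C7 has made 14% of its change in bond order. On average the two forming bonds stand at 26% of their change in bond order, and the calculation assigns a synchronicity of 0.56 at the transition state. The blind forecast that the transition state would be central does not hold: the saddle point is early.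

What remains is the energy. Unless something else is named, barriers are counted from the separated molecules and given in free energy (low modes after Grimme, 1 atm), in the gas phase, at ωB97M-V/def2-TZVP//B3LYP-D3(BJ)/def2-SVP. The electronic distortion energy of partner B at B3LYP-D3(BJ)/def2-SVP in the gas phase, 8.8 kcal/mol, is smaller than that of partner A, 10.4 kcal/mol. Opposite these stands an electronic interaction energy of -16.5 kcal/mol between the two distorted partners at the transition state at B3LYP-D3(BJ)/def2-SVP in the gas phase. The step as a whole carries a -38.9 kcal/mol reaction energy at ωB97M-V/def2-TZVP//B3LYP-D3(BJ)/def2-SVP in the gas phase, in free energy (low modes after Grimme, 1 atm), between the separate, relaxed molecules of the two sides. Level after level on the same structures (the saddle point and the minima on both sides, from B3LYP-D3(BJ)/def2-SVP), the barrier in free energy (low modes after Grimme, 1 atm) above the separated molecules in the gas phase reads 16.8 kcal/mol at B3LYP-D3(BJ)/def2-SVP, 16.0 kcal/mol at PBE0-D3(BJ)/def2-SVP, 20.4 kcal/mol at ωB97X-D/def2-SVP, 24.5 kcal/mol at ωB97X-D/def2-TZVP and 23.5 kcal/mol at ωB97M-V/def2-TZVP. The blind forecast of 27.0 kcal/mol for the barrier in free energy (low modes after Grimme, 1 atm) above the separated molecules at ωB97M-V/def2-TZVP//B3LYP-D3(BJ)/def2-SVP in the gas phase proved 3.5 kcal/mol too high.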